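A: Start with the groups in `C[C:7]1(C)[CH:6]=[C:1](C(F)(F)F)[CH:5]=[CH:4][S:3]1>>C[C:7](C)=[CH:6]/[C:1](C(F)(F)F)=[CH:5]\[CH:4]=[S:3]`. C7 carries two methyl groups and is bonded to S3. C6 is its other ring neighbour and bears one hydrogen. The trifluoromethyl group sits on C1, between C6 and C5. The reactant has a six-membered ring holding one sulfur atom.

B: Which bonds change as drawn?

A: S3-C7 breaks. S3-C4 rises to a double bond, C7-C6 rises to a double bond and C1-C5 rises to a double bond. C6-C1 drops to a single bond and C5-C4 drops to a single bond. As drawn, from left to right, this step is a six-electron ring opening of a 2H-thiopyran, in which the bond from sulfur to the saturated ring carbon breaks, to an open-chain thiocarbonyl compound with a cis middle double bond.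

B: What would one expect of the barrier from the structures alone?

A: The forecaster reasoned that the alkene formed at C7 would be well stabilized. It reasoned that the two methyl groups would therefore lower the barrier relative to an unsubstituted ring. The forecaster thought the trifluoromethyl group on C1 too remote to have more than a small effect on the barrier.

B: And the energy of the open chain?

A: The forecaster reasoned that the new carbon-sulfur double bond would be a weak pi bond. It concluded that the open chain would sit above the closed ring in spite of the conjugation gained.

B: What convention do we quote energies in?

A: Unless the sentence names something else, read every energy as electronic energy at ωB97M-V/def2-TZVP on geometries from B3LYP-D3(BJ)/def2-SVP in the gas phase and every barrier as measured from the reactant at its lowest located minimum.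

B: So how high is the saddle point?

A: The calculation arrives at a 32.8 kcal/mol barrier in electronic energy above the reactant at its lowest located minimum at ωB97M-V/def2-TZVP//B3LYP-D3(BJ)/def2-SVP in the gas phase. The blind forecast of 28.0 kcal/mol for the barrier in electronic energy above the reactant at its lowest located minimum at ωB97M-V/def2-TZVP//B3LYP-D3(BJ)/def2-SVP in the gas phase lies 4.8 kcal/mol under the calculated value.

B: What do other levels say on the same geometries?

A: The barrier in electronic energy above the reactant at its lowest located minimum in the gas phase, always with the saddle point and the minima on both sides as optimised at B3LYP-D3(BJ)/def2-SVP, comes to 24.2 kcal/mol at B3LYP-D3(BJ)/def2-SVP, 23.6 kcal/mol at B3LYP/6-31G(d), 30.5 kcal/mol at M06-2X/6-311+G(d,p), 31.5 kcal/mol at M06-2X/def2-TZVP and 32.8 kcal/mol at ωB97M-V/def2-TZVP.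

B: What does each do relative to the level that made the geometries?

A: Going from B3LYP-D3(BJ)/def2-SVP to B3LYP/6-31G(d)//B3LYP-D3(BJ)/def2-SVP, in electronic energy in the gas phase, moves the barrier, counted from the reactant at its lowest located minimum, by 0.6 kcal/mol: the two values count as about the same.

B: And the other two?

A: Going from B3LYP-D3(BJ)/def2-SVP to M06-2X/6-311+G(d,p)//B3LYP-D3(BJ)/def2-SVP, in electronic energy in the gas phase, raises the barrier, counted from the reactant at its lowest located minimum, by 6.3 kcal/mol. Going from B3LYP-D3(BJ)/def2-SVP to M06-2X/def2-TZVP//B3LYP-D3(BJ)/def2-SVP, in electronic energy in the gas phase, raises the barrier, counted from the reactant at its lowest located minimum, by 7.3 kcal/mol.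

B: What about a continuum solvent?

A: At B3LYP-D3(BJ)/def2-SVP, in electronic energy, a conductor-like polarizable continuum model of acetonitrile in place of the gas phase moves the barrier, counted from the reactant at its lowest located minimum, by 0.1 kcal/mol: the two values count as about the same, and at B3LYP-D3(BJ)/def2-SVP, in electronic energy, the SMD (solvation model based on density) continuum model of acetonitrile in place of the gas phase moves the barrier, counted from the reactant at its lowest located minimum, by 0.1 kcal/mol: the two values count as about the same.

B: And the other solvent?

A: At B3LYP-D3(BJ)/def2-SVP, in electronic energy, a conductor-like polarizable continuum model of toluene in place of the gas phase moves the barrier, counted from the reactant at its lowest located minimum, by 0.0 kcal/mol: the two values count as about the same, and at B3LYP-D3(BJ)/def2-SVP, in electronic energy, the SMD (solvation model based on density) continuum model of toluene in place of the gas phase moves the barrier, counted from the reactant at its lowest located minimum, by 0.1 kcal/mol: the two values count as about the same.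

B: Where does the step lead?

A: The step has a 25.8 kcal/mol reaction energy in electronic energy between the minima at the two ends of the path at ωB97M-V/def2-TZVP//B3LYP-D3(BJ)/def2-SVP in the gas phase. The same path has a 19.6 kcal/mol reaction energy in electronic energy between the minima at the two ends of the path at B3LYP-D3(BJ)/def2-SVP in the gas phase. The opening also has a 20.5 kcal/mol reaction energy in electronic energy between the reactant and the product, each at its lowest located minimum at ωB97M-V/def2-TZVP//B3LYP-D3(BJ)/def2-SVP in the gas phase. The blind forecast of 8.0 kcal/mol for the reaction energy in electronic energy between the reactant and the product, each at its lowest located minimum at ωB97M-V/def2-TZVP//B3LYP-D3(BJ)/def2-SVP in the gas phase lies 12.5 kcal/mol under the calculated value.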